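The left side, `c1co[c:3]([N+:6]#[C-:7])n1`, is an oxazole ring with an isocyano group on its carbon C3; the drawing gives N6 of that group a formal positive charge and the terminal carbon C7 a formal negative charge. The right side, `c1co[c:3]([C:7]#[N:6])n1`, is an oxazole ring with a cyano group on C3, and no atom in it carries a formal charge. The step drawn here, read from left to right, is a rearrangement of an isocyanide to a nitrile. Each side is a single molecule, and the two are isomers. C3-C7 is the new bond on the product side, and C3-N6 is the bond that is lost. Both bonds end at C3, the one ring atom among the reacting atoms. The group on the ring is held through N6 on the left and through C7 on the right. N6 is the terminal atom of the product. In this class one molecule becomes another; a reaction energy here is the product side's energy less the reactant side's, taken between the reactant and the product, each at its lowest located minimum; everything here is at B3LYP-D3(BJ)/def2-SVP in the gas phase, the geometries and harmonic frequencies too; each species counts as an ideal gas at 1 atm, 298.15 K. In electronic energy the reaction energy is -18.3 kcal/mol, in free energy -17.9 kcal/mol: this step's correction comes to +0.4 kcal/mol. +0.1 kcal/mol is the entropy term by itself: with the count of molecules unchanged, translation carries over and rotation nearly so; beside the entropy term stands +0.3 kcal/mol of zero-point energy and thermal enthalpy. For the 14,077 computed steps of whatever class in which one molecule becomes another, the largest with 26 non-hydrogen atoms, around a median of 0.0 kcal/mol, four in five of the corrections lie from -1.7 kcal/mol to +2.8 kcal/mol; for a step whose class is not counted, that gives: the electronic reaction energy as it stands, margin 2.8 kcal/mol. Counting this class alone, 192 steps give a median correction of +0.4 kcal/mol, four in five between +0.1 kcal/mol and +0.5 kcal/mol; this step's own correction lies inside that range. On a further step of the class the estimate of the reaction energy in free energy is its electronic reaction energy plus 0.4 kcal/mol, give or take 0.3 kcal/mol (how far that range reaches from its median); such a margin covers the correction alone and says nothing of how accurate either reaction energy is. On this step the coarser rule adds nothing: -18.3 kcal/mol against -17.9 kcal/mol computed, 0.4 kcal/mol apart, inside the coarser rule's margin of 2.8 kcal/mol. The class's rule on this step: -18.3 kcal/mol plus 0.4 kcal/mol gives -17.9 kcal/mol, which is the computed value to the tenth; here the class's rule comes nearer.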